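Which bonds have to be made and broken in `c1coc([C:8]#[C:7][CH2:1][B:2]2OCCO2)c1.C[CH:5]=[O:4]>>C[C@@H:5]([C:8](c1ccco1)=[C:7]=[CH2:1])[O:4][B:2]1OCCO1`?

Two bonds form, C8-C5 and B2-O4, and one breaks, C1-B2. As drawn, from left to right, this step is a propargylboration of an aldehyde, in which the far end of the triple bond takes the carbonyl carbon over a ring of six.

Take the left side of the arrow. One reactant, `[C:7](#[C:8]c1ccco1)[CH2:1][B:2]1OCCO1`, carries a furan ring, and the ring carbon next to the ring oxygen is bonded to C8. C8 is triple-bonded to C7. C7 is bonded to the methylene carbon C1, which has two hydrogens and is bonded to the boron atom B2. B2 belongs to a five-membered ring made up of boron, two oxygens and two methylene carbons, and its three neighbours on this side are C1 and those two ring oxygens. The other reactant, `C[CH:5]=[O:4]`, is acetaldehyde: C5 bears a methyl group and a hydrogen and is double-bonded to O4.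

Now the right side of the arrow, `[CH2:1]=[C:7]=[C:8](c1ccco1)[C@H:5](C)[O:4][B:2]1OCCO1`. C5 has four different neighbours, the methyl group, the hydrogen, O4 and C8, and it is drawn as a stereocentre of one configuration. O4-C5 drops to a single bond, and O4 links C5 to B2. The three neighbours of boron are all oxygens here. C8 bears the furan ring and C5, and the triple bond C8-C7 of the reactant is drawn double in the product. C7-C1 rises to a double bond. C8, C7 and C1 form an allene, with C7 in the middle bearing no substituent and C1 as its methylene end. All three molecules are drawn neutral, with no formal charges.

The comparison is of electronic energies in the gas phase; reaction energies are differences between the separate, relaxed molecules of the two sides; the two levels differ in how the energy is computed, not in the structures: the geometries are those of B3LYP-D3(BJ)/def2-SVP. At B3LYP-D3(BJ)/def2-SVP this step's reaction energy is -44.0 kcal/mol; at ωB97M-V/def2-TZVP it is -41.1 kcal/mol; the shift is +2.9 kcal/mol. Among the 48 steps counted for this class, shifts run from +2.8 kcal/mol to +4.7 kcal/mol in eight cases of ten, with a median of +3.6 kcal/mol; not among those counted, this step lies inside that span. Given a further step of the class, the class's rule gives that step's reaction energy at ωB97M-V/def2-TZVP as the one at B3LYP-D3(BJ)/def2-SVP plus 3.6 kcal/mol, give or take 1.1 kcal/mol, that span's farthest reach from its median; what the margin covers is the shift's spread among the counted steps, not the error of either level. This step by the rule: -44.0 kcal/mol plus 3.6 kcal/mol comes to -40.4 kcal/mol, where ωB97M-V/def2-TZVP gives -41.1 kcal/mol; the difference, 0.7 kcal/mol, is inside the margin; the rule aside, 2.9 kcal/mol separates the value at B3LYP-D3(BJ)/def2-SVP from the value at ωB97M-V/def2-TZVP.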